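Exam question: in the step `CC(C)C[C:2]#[CH:9].C[BH:1]C>>CC(C)C[C:2](=[CH2:9])[B:1](C)C`, which bonds change, what does the transition state look like and how high is the barrier?

Two bonds form, C2-B1 and C9-H1, and one breaks, B1-H1; C2-C9 is drawn triple on the left and double on the right. The step drawn here, read from left to right, is a hydroboration of an alkyne by a free monomeric borane, boron and hydrogen adding to one side over four centres. Partner A is `[CH:9]#[C:2]CC(C)C`, which bears C2 and C9, and partner B is `C[BH:1]C`, which bears B1 and H1. C2 carries the isobutyl group, C9 carries one hydrogen, and B1 carries two methyl groups besides H1. So boron goes to the inner alkyne carbon and H1 to the terminal one, which leaves C2 with the isobutyl group and the dimethylboryl group, and C9 as a methylene end.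

Three questions stay open. Do the two new bonds grow in one motion or one by one? How far has each bond come at the saddle point? Which partner gives electrons to the other?

By bond order is meant the Wiberg bond order in the IAO basis, by charge the IAO charge, at B3LYP-D3(BJ)/def2-SVP. The optimised transition state has C2-B1 at 1.78 Å and C9-H1 at 1.80 Å and B1-H1 at 1.25 Å at the transition state. The bond that breaks begins at a B1-H1 distance of 1.21 Å at the reactant end of the path. Which of the two new bonds has come further? C2-B1 is further along than C9-H1 at the transition state, and the bond order of C9-H1 at the transition state, 0.14, is smaller than that of C2-B1, 0.54. In terms of progress, C2-B1 stands at 50% of its change in bond order at the transition state; C9-H1 stands at 15% of its change in bond order; B1-H1 stands at 23% of its change in bond order. Along the path C9-H1 lags behind C2-B1. How many stages does the path pass through? Along the path the bonds change in one stage. Where does the saddle point lie between the two ends? The three forming and breaking bonds have made 29% of their change in bond order on average at the transition state, and the saddle point is early. The motion over the saddle point comes with a single imaginary frequency of 310i cm-1, and C9-H1 makes up 82% of the stretching of the three forming and breaking bonds in the imaginary mode.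

Now the direction of electron flow. Partner A has given up 0.23 e of charge at the transition state, and partner B has taken up 0.23 e of charge at the transition state. On the orbital side, the gap from the HOMO of partner B to the LUMO of partner A at B3LYP-D3(BJ)/def2-SVP, 9.4 eV, is larger than the gap from the HOMO of partner A to the LUMO of partner B at B3LYP-D3(BJ)/def2-SVP, 6.6 eV. At the boron atom, B1 carries 0.20 e on B1 at the reactant end of the path and 0.03 e on B1 at the transition state.

Last comes the energy. The level is ωB97M-V/def2-TZVP//B3LYP-D3(BJ)/def2-SVP in the gas phase, the energies are given in electronic energy and a barrier is counted from the complex of the two partners, unless something else is named. The climb to the saddle point comes out as a 6.7 kcal/mol barrier at ωB97M-V/def2-TZVP//B3LYP-D3(BJ)/def2-SVP in the gas phase, in electronic energy, above the complex of the two partners. The step closes with a reaction energy of -41.3 kcal/mol at ωB97M-V/def2-TZVP//B3LYP-D3(BJ)/def2-SVP in the gas phase, in electronic energy, between the minima at the two ends of the path.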